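Bonds to keep track of in `C[Si](C)(C)[C:7]1=[CH:6][CH2:9][CH2:3][CH:13]=[CH:8]1.[CH:10]#[CH:5]>>C[Si](C)(C)[c:7]1[cH:6][cH:9][cH:3][cH:13][cH:8]1.[CH2:10]=[CH2:5]`: H9-C10 and H3-C5 have to form, H9-C9 and C3-H3 have to break. Reading the labels, H9 leaves C9 for C10 and H3 leaves C3 for C5, so both hydrogens come from neighbouring methylene carbons of the six-membered ring and land on the two carbons of the triple bond. The trimethylsilyl group stands on C7, an atom in none of these four bonds. The triple bond of `C#C` ends up as the double bond of `C=C`, and the ring ends up as the benzene ring of `C[Si](C)(C)c1ccccc1`.

The step drawn here, read from left to right, is a transfer of two hydrogens from a cyclohexadiene to an alkyne, drawn as one step.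

Open points for later me: how high is the saddle point, and counted from where? How far does that number move when the energy is recomputed on frozen geometries, and what happens when a continuum solvent is switched on?

Convention for these notes: the level is ωB97M-V/def2-TZVP//B3LYP-D3(BJ)/def2-SVP in the gas phase, the energies are given in electronic energy and a barrier is counted from the separated molecules, unless something else is named. The calculation gives a 33.6 kcal/mol barrier in electronic energy above the separated molecules at ωB97M-V/def2-TZVP//B3LYP-D3(BJ)/def2-SVP in the gas phase. Move the zero, and the same saddle point carries a 37.1 kcal/mol barrier in electronic energy above the complex of the two partners at ωB97M-V/def2-TZVP//B3LYP-D3(BJ)/def2-SVP in the gas phase.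

How far apart do the two zeros lie? Counted from the complex of the two partners the barrier in electronic energy at B3LYP-D3(BJ)/def2-SVP in the gas phase is 4.8 kcal/mol higher than counted from the separated molecules. The depth of the complex is no sharp number here: in a double-zeta basis close partners borrow each other's basis functions, and that lowers both the complex and the transition state by a few kcal/mol against the separated molecules.

Now the second question, the energy method. The structures stay frozen throughout this comparison, and only the energy evaluated on them changes. Side by side, with the saddle point and the minima on both sides kept as optimised at B3LYP-D3(BJ)/def2-SVP, the barrier in electronic energy above the separated molecules in the gas phase comes to 22.7 kcal/mol at B3LYP-D3(BJ)/def2-SVP, 29.0 kcal/mol at B3LYP/6-31G(d), 26.4 kcal/mol at B3LYP-D3(BJ)/def2-TZVP, 22.9 kcal/mol at PBE0-D3(BJ)/def2-TZVP and 33.6 kcal/mol at ωB97M-V/def2-TZVP.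

Taking the shifts one at a time, in electronic energy in the gas phase, the change from B3LYP-D3(BJ)/def2-SVP to B3LYP/6-31G(d)//B3LYP-D3(BJ)/def2-SVP raises the barrier, counted from the separated molecules, by 6.3 kcal/mol. Next, in electronic energy in the gas phase, the change from B3LYP-D3(BJ)/def2-SVP to B3LYP-D3(BJ)/def2-TZVP//B3LYP-D3(BJ)/def2-SVP raises the barrier, counted from the separated molecules, by 3.7 kcal/mol. The third entry: in electronic energy in the gas phase, the change from B3LYP-D3(BJ)/def2-SVP to PBE0-D3(BJ)/def2-TZVP//B3LYP-D3(BJ)/def2-SVP moves the barrier, counted from the separated molecules, by 0.2 kcal/mol: the two values count as about the same.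

Solvent comes last, with three entries to note. At B3LYP-D3(BJ)/def2-SVP, in electronic energy, a conductor-like polarizable continuum model of acetonitrile in place of the gas phase raises the barrier, counted from the separated molecules, by 1.1 kcal/mol. Then, at B3LYP-D3(BJ)/def2-SVP, in electronic energy, a conductor-like polarizable continuum model of toluene in place of the gas phase moves the barrier, counted from the separated molecules, by 0.6 kcal/mol: the two values count as about the same. Also, at B3LYP-D3(BJ)/def2-SVP, in electronic energy, the SMD (solvation model based on density) continuum model of toluene in place of the gas phase moves the barrier, counted from the separated molecules, by 0.6 kcal/mol: the two values count as about the same.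

Where does the step lead? The path shows a -55.3 kcal/mol reaction energy in electronic energy between the minima at the two ends of the path at B3LYP-D3(BJ)/def2-SVP in the gas phase. The step carries a -50.1 kcal/mol reaction energy in electronic energy between the minima at the two ends of the path at ωB97M-V/def2-TZVP//B3LYP-D3(BJ)/def2-SVP in the gas phase.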